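Which end of `C#[N+][CH2-]` goes to which carbon of the triple bond in `CC#CC(C)C`? With labels, the three-atom partner reads `[CH:7]#[N+:3][CH2-:9]`. Its nitrogen N3 carries the formal positive charge and sits between two carbons: C7, which is triply bonded to N3 and holds one hydrogen, and C9, a methylene end with the formal negative charge. The alkyne reads `CC(C)[C:1]#[C:8]C`, with the isopropyl group on C1 and the methyl group on C8.

Two pairings are open, and each one closes a ring of five atoms. Path 1 is drawn as `[CH:7]#[N+:3][CH2-:9].CC(C)[C:1]#[C:8]C>>CC(C)[C:1]1=[C:8](C)[CH:7]=[N:3][CH2:9]1`. The new bonds here are C7-C8 and C9-C1, and the product is `CC1=C(C(C)C)CN=C1`. Path 2 is drawn as `[CH:7]#[N+:3][CH2-:9].CC(C)[C:1]#[C:8]C>>CC(C)[C:1]1=[C:8](C)[CH2:9][N:3]=[CH:7]1`. Its new bonds are C7-C1 and C9-C8, and its product is `C[C:8]1=[C:1](C(C)C)[CH:7]=[N:3][CH2:9]1`. For anyone planning a synthesis, this is the point to settle: both rings hold the same atoms and the same two groups, and the difference lies in the neighbour of the ring methylene. On path 1, C9 ends up bonded to the isopropyl carbon C1. On path 2, C9 ends up bonded to the methyl carbon C8.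

That leaves a short list of questions. How far have the new bonds come at each transition state? Does one new bond run out in front of its partner? How high is each barrier, and can the two be told apart? What, if anything, separates the two transition states?

Before the bonds and atoms come in, a word on the terms: charges are IAO charges and bond orders are Wiberg bond orders in the IAO basis, at B3LYP-D3(BJ)/def2-SVP.

Take path 1. In the optimised structure, C7-C8 has made 19% of its change in bond order at the transition state of path 1, and C9-C1 has made 21% of its change in bond order. At the transition state of path 1, C9-C1 and C7-C8 are about equally far along.

Path 2 pairs the atoms the other way. Here C7-C1 has made 19% of its change in bond order at the transition state of path 2, and C9-C8 has made 21% of its change in bond order. At the transition state of path 2, C9-C8 and C7-C1 are about equally far along.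

Where do these saddle points sit along their paths? The calculation finds that the transition state is early in both paths.

Now the heights. The level here is ωB97M-V/def2-TZVP//B3LYP-D3(BJ)/def2-SVP in the gas phase and the kind of energy electronic energy, save where another is named; a barrier is measured from the separated molecules. Set beside each other, the barrier in electronic energy above the separated molecules at ωB97M-V/def2-TZVP//B3LYP-D3(BJ)/def2-SVP in the gas phase on path 1, 12.5 kcal/mol, and that on path 2, 12.1 kcal/mol, are about the same.

How wide is the gap between the two? The barrier in electronic energy above the separated molecules at ωB97M-V/def2-TZVP//B3LYP-D3(BJ)/def2-SVP in the gas phase of path 2 and that of path 1 lie 0.4 kcal/mol apart, which counts as about the same. For the choice between the two rings, path 2 and path 1 lie too close to name a winner.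

What about the far end of each path, where the two rings are complete? The reaction energy in electronic energy between the separate, relaxed molecules of the two sides at ωB97M-V/def2-TZVP//B3LYP-D3(BJ)/def2-SVP in the gas phase on path 1, -92.7 kcal/mol, and that on path 2, -92.9 kcal/mol, are about the same.

What charge do the atoms carry at the saddle points? For the two ends of the three-atom partner, the two paths are about the same in the charge on C7 and the charge on C9, all at the transition state. The alkyne carbons are the atoms that trade partners between the paths. Path 1 shows a charge of -0.05 e on C8 at the transition state of path 1 and a charge of -0.11 e on C1. Path 2 shows a charge of -0.07 e on C1 at the transition state of path 2 and a charge of -0.10 e on C8.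

One further pair of heights comes from the method that supplied the geometries: the barrier in electronic energy above the separated molecules at B3LYP-D3(BJ)/def2-SVP in the gas phase on path 1, 10.1 kcal/mol, and that on path 2, 9.8 kcal/mol, are about the same.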